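`Cl[C:5]#[N+:1][O-:2].O=C1C=CC(=O)[CH:3]=[C:9]1Cl>>O=C1C=CC(=O)[C@@H:3]2[C:5](Cl)=[N:1][O:2][C@:9]12Cl`

`Cl[C:5]#[N+:1][O-:2].COC(=O)[C:9]1=[CH:3]C(=O)C=CC1=O>>COC(=O)[C@:9]12C(=O)C=CC(=O)[C@H:3]1[C:5](Cl)=[N:1][O:2]2`

The two reactions shown share their class: either one, taken from left to right as drawn, is a 1,3-dipolar cycloaddition of a nitrile oxide to an alkene.

The chloro member and the methoxycarbonyl member share one partner on the left-hand side, the nitrile oxide `[O-:2][N+:1]#[C:5]Cl`: C5 carries a chlorine atom and is triply bonded to N1, and N1 is bonded to O2, with a formal positive charge on N1 and a formal negative charge on O2. The other partner in each member is a six-membered carbon ring with two carbonyl groups opposite each other and two ring double bonds, one of them C3-C9. C3 carries a hydrogen atom.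

The right-hand side of each member is a single molecule in which the six-membered ring is fused to a new ring of five atoms: C3, C5, N1, O2 and C9. Two bonds form, C5-C3 and O2-C9. C3-C9 drops to a single bond and belongs to both rings. C5-N1, triple on the left-hand side, is double on the right-hand side, and the formal charges on N1 and O2 are gone.

The one group that is changed stands on C9: a chlorine atom in the chloro member, and a methoxycarbonyl group, attached through its carbonyl carbon, in the methoxycarbonyl member. On both sides it sits directly on an atom whose bonds change. On the left-hand side, C9 is one end of the double bond C3-C9. On the right-hand side, C9 also carries O2.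

Two reaction energies within 1.0 kcal/mol of each other are too close to call; otherwise the more negative one is named as the lower; right-hand side less left-hand side, taken between the separate, relaxed molecules of the two sides: that is either member's reaction energy; the four numbers rest on the structures optimised at B3LYP-D3(BJ)/def2-SVP; what is compared throughout is the electronic reaction energy in the gas phase.

At M06-2X/def2-TZVP the chloro member shows a reaction energy of -45.9 kcal/mol, the methoxycarbonyl member one of -47.2 kcal/mol: the methoxycarbonyl member is lower in reaction energy by 1.3 kcal/mol.

At ωB97M-V/def2-TZVP the reaction energy of the chloro member is -51.6 kcal/mol and that of the methoxycarbonyl member -52.7 kcal/mol; the two differ by 1.1 kcal/mol, with the methoxycarbonyl member the lower.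

Run the methoxycarbonyl member's reaction forwards and the chloro member's backwards, on paper: the energy of that exchange is the methoxycarbonyl member's reaction energy less the chloro member's.

The shifts from M06-2X/def2-TZVP to ωB97M-V/def2-TZVP are -5.7 kcal/mol (the chloro member) and -5.5 kcal/mol (the methoxycarbonyl member); the difference between the two changes by 0.2 kcal/mol, from -1.3 kcal/mol to -1.1 kcal/mol.

The count for this class covers 865 pairs built from 961 reactions: this change of level shifts a reaction energy by 4.3 kcal/mol and the difference within a pair by 0.3 kcal/mol, median sizes; in eight pairs out of ten the difference changes by at most 0.7 kcal/mol; a lower member can be named at M06-2X/def2-TZVP in 595 pairs: at ωB97M-V/def2-TZVP the same member is lower in 561, the other in none, and the call is too close in 34; that count includes this pair.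

Given a further pair from this class, carry the difference at M06-2X/def2-TZVP over unchanged; eight times out of ten the difference at ωB97M-V/def2-TZVP lies within 0.7 kcal/mol of that; in 561 of the 595 ranked pairs the lower member stays the same; the 0.3 kcal/mol of a difference compares with 4.3 kcal/mol for a reaction energy on its own: at least double; the counts compare one setting with the other and give no verdict on either level.

Held against that rule, this pair's difference changes by 0.2 kcal/mol, within the rule's 0.7 kcal/mol; the ranking is the same both times: the methoxycarbonyl member lies lower at M06-2X/def2-TZVP and at ωB97M-V/def2-TZVP.

How often such an estimate holds was counted on some computed cases of the class; for further cases it may hold less often.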